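Student: I have this reaction, `C[C:2]#[C:9]C.CCC[S:5][OH:3]>>CCC[S@:5](/[C:9](C)=[CH:2]/C)=[O:3]`. What happens to the bonds on the way from left to right, and how high is the climb?

Tutor: Let us begin with what the drawing tells us. C2 and C9 are the two ends of a triple bond, and each carries one methyl group and nothing else. S5 carries a propyl chain on one side and O3 on the other, and O3 carries H3. Partner A is `C[C:2]#[C:9]C`, which bears C2 and C9, and partner B is `CCC[S:5][OH:3]`, which bears O3, H3 and S5. As drawn, from left to right, this step is a syn addition of a sulfenic acid to an alkyne over five centres, giving the vinyl sulfoxide.

Now compare the two sides. H3 sits on O3 at the left and on C2 at the right, and S5 is bonded to C9 at the right. So two bonds form, C2-H3 and C9-S5, and one breaks, O3-H3. In the product, C2 and C9 are joined by a double bond, and S5-O3, as drawn, has gone from a single to a double bond.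

That leaves some open questions. Does H3 leave O3 in a move of its own, with the carbon waiting for it? Does sulfur reach C9 in a separate stage? And which partner hands electrons to the other?

Look at the saddle point of the path. The optimised structure has C2-H3 at 1.42 Å and C9-S5 at 2.39 Å and O3-H3 at 1.19 Å at the transition state. The scale comes from the two ends of the path, with O3-H3 measuring 0.98 Å at the reactant end of the path, C2-H3 measuring 1.10 Å at the product end of the path and C9-S5 measuring 1.83 Å.

Lengths alone leave open how far each bond has come, and bond orders speak to that. Here, by bond order is meant the Wiberg bond order in the IAO basis, by charge the IAO charge, at B3LYP-D3(BJ)/def2-SVP. Take the hydrogen in transit. Along the path O3-H3 and C2-H3 change together, and at the transition state, O3-H3 and C2-H3 are about equally far along. Now the link from sulfur to carbon. The bond order of C2-H3 at the transition state, 0.38, and that of C9-S5, 0.37, are about the same. Over all three bonds, the three forming and breaking bonds have made 42% of their change in bond order on average at the transition state. The structure also has a synchronicity of 0.98 at the transition state.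

Where between the two ends does this structure lie? The saddle point is central, and the path runs in one stage. On the question of electrons, partner B has given up 0.12 e of charge at the transition state, and partner A has taken up 0.12 e of charge at the transition state.

Now for the climb. Energies are given in electronic energy at ωB97M-V/def2-TZVP//B3LYP-D3(BJ)/def2-SVP in the gas phase and a barrier is counted from the complex of the two partners, unless something else is named. For this step the calculation gives a 24.3 kcal/mol barrier at ωB97M-V/def2-TZVP//B3LYP-D3(BJ)/def2-SVP in the gas phase, in electronic energy, above the complex of the two partners.

What does it cost to bend each partner into its shape at the saddle point, and what comes back from their contact? The 20.4 kcal/mol of electronic energy to distort partner A, the 22.2 kcal/mol of electronic energy to distort partner B and the electronic interaction energy of -31.4 kcal/mol between them add up to the barrier of 11.2 kcal/mol in electronic energy above the separated molecules at B3LYP-D3(BJ)/def2-SVP in the gas phase.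

And where does the step end? The path ends with a reaction energy of -20.2 kcal/mol at ωB97M-V/def2-TZVP//B3LYP-D3(BJ)/def2-SVP in the gas phase, in electronic energy, between the minima at the two ends of the path.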